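`C[C:10](c1ccccc1F)=[CH2:8].C[C:7](=[O:6])[O:3][OH:2]`

Take C8-O2, C10-O2, H2-O6, O2-H2 and O2-O3: which of these bonds have to be made, and which broken, in `C[C:10](c1ccccc1F)=[CH2:8].C[C:7](=[O:6])[O:3][OH:2]>>C[C@:10]1(c2ccccc2F)[CH2:8][O:2]1.C[C:7]([OH:6])=[O:3]`? The step drawn here, read from left to right, is an epoxidation of an alkene by a peracid (the Prilezhaev reaction).

What do you have on the left? An alkene and peracetic acid. And what sits at the reacting carbons of the alkene? C8 is a methylene end, while C10 carries a methyl group and a phenyl ring with fluorine on the ring carbon next to the point of attachment. In the peracid, O6 is the carbonyl oxygen on C7, and O3 links C7 to O2, which carries H2.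

What stands on the right? An epoxide and acetic acid. The epoxide is a three-membered ring of two carbons and one oxygen. Its oxygen is O2, the atom that held H2 on the left, and C10 is drawn there as a stereocentre with one configuration given. In acetic acid, O3 is the carbonyl oxygen and O6 the hydroxyl oxygen.

Now you can sort your list. C8-O2 forms, C10-O2 forms and H2-O6 forms, while O2-O3 breaks and O2-H2 breaks. Three more bonds change as drawn: C8-C10 drops to a single bond, C7-O6 drops to a single bond, and O3-C7 rises to a double bond.

A reaction energy here is the product side's energy less the reactant side's, taken between the separate, relaxed molecules of the two sides; the class is one in which two molecules become two others; the level is B3LYP-D3(BJ)/def2-SVP in the gas phase, for geometries and harmonic frequencies too; 298.15 K, every species an ideal gas at 1 atm. This step has an electronic reaction energy of -49.3 kcal/mol; in free energy it stands at -47.1 kcal/mol: a correction of +2.2 kcal/mol. By itself the entropy term is +1.3 kcal/mol: no molecule is gained or lost, so little free motion is traded for vibration or back; beside the entropy term stands +0.9 kcal/mol of zero-point energy and thermal enthalpy. Over 2,071 computed steps of every class in which two molecules become two others (up to 23 non-hydrogen atoms), the corrections centre on a median of +1.9 kcal/mol, with four in five between +0.1 kcal/mol and +3.7 kcal/mol; for a similar step of a class not counted here: add 1.9 kcal/mol to its electronic reaction energy; margin 1.8 kcal/mol. A step run backwards has the opposite correction, though, so that estimate holds only for steps like those counted. +1.9 kcal/mol is the median correction of 503 counted steps of this one class; four in five of them lie from +1.4 kcal/mol to +2.4 kcal/mol; this step's own correction lies inside that range. On a further step of the class the estimate of the reaction energy in free energy is its electronic reaction energy plus 1.9 kcal/mol, give or take 0.5 kcal/mol (how far that range reaches from its median); it is the correction's spread that the margin measures: how accurate the reaction energy is at this level is another matter. For this step the count of molecules alone leads to -47.4 kcal/mol, the calculation to -47.1 kcal/mol: a gap of 0.3 kcal/mol, inside the count's margin of 1.8 kcal/mol. The class's rule, worked likewise: -49.3 kcal/mol plus 1.9 kcal/mol gives -47.4 kcal/mol, 0.3 kcal/mol from the computed -47.1 kcal/mol, inside the class's margin of 0.5 kcal/mol; here the two rules come equally near.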